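Here is the step on the board, and I want you to read its groups: `CCOC[C:1](COCC)=[O+:8][O-:9].[OH2:4]>>CCOC[C:1](COCC)([O:8][OH:9])[OH:4]`. What sits on C1? You find two identical arms, each a methylene group carrying an ethoxy group, and a double bond to O8, which is bonded in turn to O9. As drawn, from left to right, this step is an addition of the O-H bond of a single water or alcohol molecule across a carbonyl oxide, computed in the gas phase. What are the two molecules on the left? One is the carbonyl oxide, drawn with a formal positive charge on O8 and a formal negative charge on O9. The other is water, where O4 carries H4 and one further hydrogen. What stands on the right? You have one neutral molecule, with no formal charges left. Which bonds are new there? C1-O4 forms, and O9-H4 forms. Which bond is gone? O4-H4 breaks, and H4 passes from O4 to O9. C1-O8 drops to a single bond. What does C1 carry on the product side? It has four single bonds: one to each arm, one to the hydroxy group built on O4, and one to the hydroperoxy group made up of O8, O9 and H4.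

Both levels are run on one set of geometries, from B3LYP-D3(BJ)/def2-SVP; all energies are electronic energies in the gas phase; reaction energies are differences between the separate, relaxed molecules of the two sides. At B3LYP/def2-SVP this step's reaction energy is -46.7 kcal/mol; at B3LYP-D3(BJ)/def2-SVP it is -51.2 kcal/mol; the shift is -4.5 kcal/mol. Within the class, over 95 counted steps, the same change of level shifts the reaction energy by -4.5 kcal/mol in the median, by -6.9 kcal/mol to -2.8 kcal/mol in eight of ten; this step, one of those counted, lies inside that span. As to a further step of the class, the reaction energy at B3LYP-D3(BJ)/def2-SVP is estimated as the one at B3LYP/def2-SVP less 4.5 kcal/mol, with a margin of 2.4 kcal/mol, as far as that span reaches from the median; the margin tells how well the one level can stand in for the other in this class, not how accurate either is. Worked on this step, -46.7 kcal/mol less 4.5 kcal/mol makes -51.2 kcal/mol: the value at B3LYP-D3(BJ)/def2-SVP, to the tenth.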